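The two reactants are `ON/[C:2]([OH:9])=[CH:5]\O` and `C[CH:8]=[CH2:4]`, and the product is `C[CH:8]([CH3:4])[CH:5](O)[C:2](NO)=[O:9]`. In the first partner, C2 carries the hydroxyl oxygen O9 with its hydrogen H9 and also a hydroxyamino group. Its neighbour C5, joined to C2 by a double bond as drawn, bears a hydroxyl group of its own and one hydrogen. In the second partner, C8 holds a methyl group, and C4 is the unsubstituted methylene end of the double bond. Three bonds change as drawn. C4-H9 forms, C5-C8 forms, and O9-H9 breaks. Around them, C2-O9 rises to a double bond, C5-C2 drops to a single bond, and C8-C4 drops to a single bond. The reacting atoms H9, O9, C2, C5, C8 and C4 close a ring of six atoms in the transition state.

What would one make of this from the structures alone? The forecaster reasoned that an alkene without any group to pull on its partner should keep the barrier high. The forecaster argued that delivery of H9 to the terminal carbon would build positive character on C8, which C5 would then capture. It reasoned that the nitrogen-bearing group on C2 should make H9 more acidic, and, mistakenly, that the hydroxyl group on C5 should make that carbon more nucleophilic; in fact a π donor does this for the far carbon of the double bond, so C5 owes its nucleophilicity to the groups on C2. The forecaster therefore expected O9-H9 to change before C5-C8, and it expected the carbon-carbon bond to close in a distinct second stage beyond a single saddle point. Since bond breaking would be advanced while carbon-carbon bonding would still be outstanding, the forecaster judged that the transition state should be central.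

Two conventions are needed for following the path. As to bonding, charges are IAO charges and bond orders are Wiberg bond orders in the IAO basis. As to energetics, energies are given in electronic energy at B3LYP-D3(BJ)/def2-SVP in the gas phase, unless something else is named, and a barrier is counted from the complex of the two partners.

At the reactant end of the path the quantities to inspect are the position of H9 between O9 and C4 and the separation of the two carbons that are to be joined. The calculation gives the following situation there: at 2% of the stretch of the path in which the bonds change the electronic energy at B3LYP-D3(BJ)/def2-SVP in the gas phase is 9.5 kcal/mol above the complex of the two partners, with C4-H9 at 1.93 Å (bond order 0.07), C5-C8 at 2.73 Å (0.04), O9-H9 at 0.99 Å (0.77).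

The next matter is the location of the saddle point. According to the calculation, the transition state comes at 44% of the stretch of the path in which the bonds change. On that position, the blind forecast that the transition state would be central does not hold: judged by how far the bond changes have come, the transition state is early.

For the height of this saddle point the calculation gives a barrier of 19.6 kcal/mol in electronic energy above the complex of the two partners at B3LYP-D3(BJ)/def2-SVP in the gas phase. Single-point energies on the same geometries give a barrier of 24.7 kcal/mol in electronic energy above the complex of the two partners at ωB97M-V/def2-TZVP//B3LYP-D3(BJ)/def2-SVP in the gas phase. On the height, the blind forecast of 34.0 kcal/mol for the barrier in electronic energy above the complex of the two partners at B3LYP-D3(BJ)/def2-SVP in the gas phase came out 14.4 kcal/mol too high.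

Beyond the saddle point the same three distances deserve a second look, now on the product side. In the calculation, at 75% of the stretch of the path in which the bonds change the electronic energy at B3LYP-D3(BJ)/def2-SVP in the gas phase is -8.4 kcal/mol above the complex of the two partners, with C4-H9 at 1.10 Å (bond order 0.87), C5-C8 at 1.99 Å (0.75), O9-H9 at 1.71 Å (0.07).

There remains the question of how the individual bond changes are distributed along the path. For the two bonds to hydrogen, O9-H9 is half changed at 47% of the stretch of the path in which the bonds change, and C4-H9 is half changed at 47% of that stretch. For the carbon-carbon bond, C5-C8 is half changed at 51% of that stretch. On the sequence, the blind forecast that O9-H9 would change before C5-C8 along the path stays open: the calculation does not settle it. On the number of stages, the forecast that the path would run in two stages does not hold: along the path the bonds change in one stage.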